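What has to happen to the bonds in `C[N@@+:7](c1ccccc1Cl)([CH2:8][C:4]#[CH:9])[O-:2]>>C[N:7](c1ccccc1Cl)[O:2][CH:9]=[C:4]=[CH2:8]`?

C9-O2 has to be made and C8-N7 has to be broken: one new bond, one lost bond. As drawn, from left to right, this step is a [2,3] shift of propargylamine N-oxides to O-allenyl hydroxylamines.

On the left stands `[CH:9]#[C:4][CH2:8][N@+:7](C)([O-:2])c1ccccc1Cl`, a tertiary amine oxide. Its nitrogen, N7, bears a formal positive charge, and its oxygen, O2, bears a formal negative charge. N7 holds a methyl group, a phenyl ring with chlorine ortho to the nitrogen, and the propargyl chain through C8. That chain runs from the methylene carbon C8 to C4, and C4 is triple-bonded to the terminal carbon C9, which carries one hydrogen. As drawn, N7 is a stereocentre with four different groups. On the right stands `[CH2:8]=[C:4]=[CH:9][O:2][N:7](C)c1ccccc1Cl`, a neutral O-allenyl hydroxylamine with no formal charges. O2 is now the link between N7 and C9, and N7 is a three-bonded nitrogen with no stereo mark. C8, bonded to N7 on the left, has no bond to nitrogen on the right and is the methylene end of the allene. C4-C8 rises to a double bond. C9-C4, drawn triple on the left, is drawn double on the right, and C4 is the middle carbon of the allene.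

A reaction energy here is the product side's energy less the reactant side's, taken between the reactant and the product, each at its lowest located minimum; a single level serves throughout, B3LYP-D3(BJ)/def2-SVP in the gas phase, for geometries and harmonic frequencies too; throughout this class one molecule becomes another; each species counts as an ideal gas at 1 atm, 298.15 K; what is called the entropy term is minus the temperature times the change of entropy: plus where entropy is lost, minus where it is gained. This step's reaction energy: -27.4 kcal/mol in electronic energy, -29.2 kcal/mol in free energy; the correction is -1.8 kcal/mol. By itself the entropy term is -1.6 kcal/mol: no molecule is gained or lost, so almost none of the free motion becomes vibration, or vibration free motion; the remaining -0.2 kcal/mol of the correction comes from zero-point energy and thermal enthalpy. Class aside, over 17,607 computed steps in which one molecule becomes another, none larger than 26 non-hydrogen atoms, +0.1 kcal/mol is the median correction, and from -1.6 kcal/mol to +3.1 kcal/mol lie four in five; a step of an unknown class can go by the rule by the count of molecules: its electronic reaction energy alone, with a margin of 3.0 kcal/mol. In this class by itself 36 steps are counted: a median correction of -1.8 kcal/mol, with four in five from -2.7 kcal/mol to -1.6 kcal/mol; this step's own correction lies inside that range. The class's own rule puts the reaction energy in free energy of a further step of the class at its electronic reaction energy less 1.8 kcal/mol, margin 0.9 kcal/mol, and at least four in five of the counted corrections lie that near the median; the two margins come from how far the corrections scatter; the error of the level itself is in neither. This step by the count of molecules: -27.4 kcal/mol unchanged, against -29.2 kcal/mol from the calculation, a gap of 1.8 kcal/mol, inside the count's margin of 3.0 kcal/mol. With the class's median, -27.4 kcal/mol less 1.8 kcal/mol, the estimate for this step, -29.2 kcal/mol, meets the computed value to the tenth; of the two the class's rule lands nearer. For steps of this kind the more reliable ωB97M-V/def2-TZVP puts the electronic reaction energy about 6 kcal/mol higher than B3LYP-D3(BJ)/def2-SVP does, which would make it about -21 kcal/mol for this step.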